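Let us start with what is drawn on the board. The diene `N#C[C:3]1=[CH:9]CC[CH:8]=[CH:4]1` is a six-membered ring with two double bonds, and the cyano group sits on C3, one of the two inner carbons of the diene unit. C9 and C8 are its ends, and each is joined to a ring methylene. The alkene `O=[N+]([O-])[CH:5]=[CH2:2]` carries the nitro group on C5, while C2 is a plain methylene end.

To reach `N#C[C:3]1=[CH:4][C@@H:8]2CC[C@H:9]1[CH2:2][C@@H:5]2[N+](=O)[O-]`, two bonds form: C9-C2 closes and C8-C5 closes. C9-C3, C4-C8 and C2-C5 each drop to a single bond, and C3-C4 rises to a double bond. At the saddle point the reacting atoms make a ring of six atoms, in the endo arrangement.

Now we ask how high the barrier is. And we ask right away: counted from where, and with which level of theory?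

We fix a convention before any number goes on the board: barriers are counted from the separated molecules; unless something else is named they are given in electronic energy, in the gas phase, at ωB97M-V/def2-TZVP//B3LYP-D3(BJ)/def2-SVP.

With that in place, the calculation finds a 15.8 kcal/mol barrier in electronic energy above the separated molecules at ωB97M-V/def2-TZVP//B3LYP-D3(BJ)/def2-SVP in the gas phase.

What if the two partners meet and settle into a complex before they react? For the same saddle point we then write a 22.3 kcal/mol barrier in electronic energy above the complex of the two partners at ωB97M-V/def2-TZVP//B3LYP-D3(BJ)/def2-SVP in the gas phase.

How far apart do the two zeros lie at the level of the geometry itself? There, counted from the complex of the two partners the barrier in electronic energy at B3LYP-D3(BJ)/def2-SVP in the gas phase is 8.5 kcal/mol higher than counted from the separated molecules. One caution: in a basis of this size each partner borrows the other's basis functions once the two are close, which lowers the complex and the transition state by a few kcal/mol against the separated molecules (basis-set superposition).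

Next we keep the geometries and change only the level. Side by side, on the geometries optimised at B3LYP-D3(BJ)/def2-SVP, the saddle point's and those of the minima on both sides, the barrier in electronic energy above the separated molecules in the gas phase comes to 7.9 kcal/mol at B3LYP-D3(BJ)/def2-SVP, 12.4 kcal/mol at M06-2X/6-311+G(d,p), 10.8 kcal/mol at M06-2X/6-31G(d), 17.2 kcal/mol at ωB97X-D/def2-TZVP and 15.8 kcal/mol at ωB97M-V/def2-TZVP.

We can write these as shifts too. For one of them, set against B3LYP-D3(BJ)/def2-SVP, M06-2X/6-311+G(d,p)//B3LYP-D3(BJ)/def2-SVP raises the barrier, counted from the separated molecules, by 4.5 kcal/mol, both in electronic energy in the gas phase. With the other basis, set against B3LYP-D3(BJ)/def2-SVP, M06-2X/6-31G(d)//B3LYP-D3(BJ)/def2-SVP raises the barrier, counted from the separated molecules, by 3.0 kcal/mol, both in electronic energy in the gas phase. For the third, set against B3LYP-D3(BJ)/def2-SVP, ωB97X-D/def2-TZVP//B3LYP-D3(BJ)/def2-SVP raises the barrier, counted from the separated molecules, by 9.3 kcal/mol, both in electronic energy in the gas phase.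

The medium comes at the end. What does a continuum around the molecules do to the barrier? For toluene, going from the gas phase to the SMD (solvation model based on density) continuum model of toluene at B3LYP-D3(BJ)/def2-SVP, in electronic energy, moves the barrier, counted from the separated molecules, by 0.4 kcal/mol, which counts as about the same. For acetonitrile, going from the gas phase to the SMD (solvation model based on density) continuum model of acetonitrile at B3LYP-D3(BJ)/def2-SVP, in electronic energy, lowers the barrier, counted from the separated molecules, by 1.4 kcal/mol.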